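In `C[C:3](=[CH2:5])[CH:9]=[O:2].C/[CH:6]=[CH:4]/C>>C[C:3]1=[CH:9][O:2][C@@H:4](C)[C@H:6](C)[CH2:5]1`, a methyl group sits on C3, flanked by the methylene end C5 and the aldehyde carbon C9, which carries O2; on the other partner, the alkene carbons C4 and C6 each bear one methyl group, trans to each other. The new bonds C5-C6 and O2-C4 close a six-membered ring containing one oxygen atom. In that ring C3-C9 rises to a double bond, while C5-C3, C9-O2 and C6-C4 each drop to a single bond. The step drawn here, read from left to right, is a hetero-Diels-Alder reaction of a heterodiene with an alkene.

The forecaster reasoned that the methyl group on C3 would slow the reaction. It reasoned that the two methyl groups on the alkene would add to this at both termini. The forecaster judged these alkene substituents to be only weak donors. The barrier should then stand above that of the parent pairing without these methyl groups. The forecaster expected a clear release of energy, since two pi bonds would be traded for two sigma bonds. It expected less release than in an all-carbon cycloaddition, because the carbon-oxygen sigma bond gained would be weak relative to the carbonyl pi bond lost. Alkyl groups on the alkene should reduce the release further.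

From here on, unless the sentence names something else, read every energy as electronic energy at ωB97M-V/def2-TZVP on geometries from B3LYP-D3(BJ)/def2-SVP in the gas phase and every barrier as measured from the separated molecules. The saddle point stands at a 27.2 kcal/mol barrier at ωB97M-V/def2-TZVP//B3LYP-D3(BJ)/def2-SVP in the gas phase, in electronic energy, above the separated molecules. On the height of this climb, the blind forecast of 29.0 kcal/mol for the barrier in electronic energy above the separated molecules at ωB97M-V/def2-TZVP//B3LYP-D3(BJ)/def2-SVP in the gas phase was 1.8 kcal/mol too high, which counts as a hit.

The partners also meet in a complex, a minimum of its own at the reactant end of the path. That starting point yields a 28.4 kcal/mol barrier at ωB97M-V/def2-TZVP//B3LYP-D3(BJ)/def2-SVP in the gas phase, in electronic energy, above the complex of the two partners. Counted from the complex of the two partners the barrier in electronic energy at B3LYP-D3(BJ)/def2-SVP in the gas phase is 2.6 kcal/mol higher than counted from the separated molecules. One caution: in a basis of this size each partner borrows the other's basis functions once the two are close, which lowers the complex and the transition state by a few kcal/mol against the separated molecules (basis-set superposition).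

The next variable is the method applied to fixed structures. Level after level on the same structures (the saddle point and the minima on both sides, from B3LYP-D3(BJ)/def2-SVP), the barrier in electronic energy above the separated molecules in the gas phase reads 20.7 kcal/mol at B3LYP-D3(BJ)/def2-SVP, 26.8 kcal/mol at M06-2X/def2-TZVP, 18.7 kcal/mol at PBE0-D3(BJ)/def2-SVP, 24.2 kcal/mol at ωB97X-D/def2-SVP and 27.2 kcal/mol at ωB97M-V/def2-TZVP. Each method can be set against the one that produced the geometries. Going from B3LYP-D3(BJ)/def2-SVP to M06-2X/def2-TZVP//B3LYP-D3(BJ)/def2-SVP, in electronic energy in the gas phase, raises the barrier, counted from the separated molecules, by 6.1 kcal/mol. In the same way, going from B3LYP-D3(BJ)/def2-SVP to ωB97X-D/def2-SVP//B3LYP-D3(BJ)/def2-SVP, in electronic energy in the gas phase, raises the barrier, counted from the separated molecules, by 3.5 kcal/mol. In the other direction, going from B3LYP-D3(BJ)/def2-SVP to PBE0-D3(BJ)/def2-SVP//B3LYP-D3(BJ)/def2-SVP, in electronic energy in the gas phase, lowers the barrier, counted from the separated molecules, by 2.0 kcal/mol.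

The last variable is the medium. First, the barrier, counted from the separated molecules, moves by 0.5 kcal/mol on the way from the gas phase into a conductor-like polarizable continuum model of acetonitrile, at B3LYP-D3(BJ)/def2-SVP, in electronic energy: the two values count as about the same. Next, the barrier, counted from the separated molecules, moves by 0.6 kcal/mol on the way from the gas phase into the SMD (solvation model based on density) continuum model of acetonitrile, at B3LYP-D3(BJ)/def2-SVP, in electronic energy: the two values count as about the same. Then, the barrier, counted from the separated molecules, moves by 0.3 kcal/mol on the way from the gas phase into a conductor-like polarizable continuum model of toluene, at B3LYP-D3(BJ)/def2-SVP, in electronic energy: the two values count as about the same. Finally, the barrier, counted from the separated molecules, moves by 0.7 kcal/mol on the way from the gas phase into the SMD (solvation model based on density) continuum model of toluene, at B3LYP-D3(BJ)/def2-SVP, in electronic energy: the two values count as about the same.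

What remains is where the step leads. The step has a -27.3 kcal/mol reaction energy at B3LYP-D3(BJ)/def2-SVP in the gas phase, in electronic energy, between the minima at the two ends of the path. It also has a -29.0 kcal/mol reaction energy at ωB97M-V/def2-TZVP//B3LYP-D3(BJ)/def2-SVP in the gas phase, in electronic energy, between the minima at the two ends of the path. The calculation adds a -30.2 kcal/mol reaction energy at ωB97M-V/def2-TZVP//B3LYP-D3(BJ)/def2-SVP in the gas phase, in electronic energy, between the separate, relaxed molecules of the two sides. The blind forecast of -24.0 kcal/mol for the reaction energy in electronic energy between the separate, relaxed molecules of the two sides at ωB97M-V/def2-TZVP//B3LYP-D3(BJ)/def2-SVP in the gas phase was 6.2 kcal/mol too high.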